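Which bonds have to be made and broken in `N#C[C:1]#[N+:6][O-:5].C/[CH:2]=[CH:7]\Cl>>C[C@@H:2]1[C:1](C#N)=[N:6][O:5][C@@H:7]1Cl`? The step drawn here, read from left to right, is a 1,3-dipolar cycloaddition of a nitrile oxide to an alkene. You can read the new bonds straight off the labels: C1-C2 forms, and O5-C7 forms. And what has to break? No bond is drawn as lost outright. What you find are bonds that give up order. C2-C7 drops to a single bond. C1-N6 is drawn triple in the nitrile oxide and double in the product. N6-O5 is drawn as a single bond on both sides of the arrow.

Now take the molecules one at a time. What is the nitrile oxide `N#C[C:1]#[N+:6][O-:5]` made of? It holds a chain in which C1 is joined to N6 and N6 is joined to O5. N6 carries a formal positive charge and O5 a formal negative charge, and the product as drawn has neither. The two ends of that chain, C1 and O5, are the atoms that take up new bonds. What does C1 bear? A cyano group, which stays on C1 in the product. N6 and O5 bear nothing else.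

The alkene `C/[CH:2]=[CH:7]\Cl` has two different ends. C2 bears a methyl group and one hydrogen. C7 bears a chlorine atom and one hydrogen. The double bond is drawn with the methyl group and the chlorine cis to each other.

Which end goes where? You can see it in the product `C[C@@H:2]1[C:1](C#N)=[N:6][O:5][C@@H:7]1Cl`: C2, the carbon with the methyl group, is bonded to C1, the carbon with the cyano group. C7, the carbon with the chlorine, is bonded to O5. Walk around the drawn product from C1 through C2, C7, O5 and N6 and back to C1, and you have counted a ring of five atoms. C7 now carries both the chlorine and the ring oxygen, and C2 and C7 are both drawn as stereocentres.

And at the saddle point? There the reacting atoms C1, C2, C7, O5 and N6 form a ring of five atoms.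

A bond's progress is the share made of its change in Wiberg bond order from end to end of the path; the energies, electronic, in the gas phase, at B3LYP-D3(BJ)/def2-SVP, count from the complex of the two partners. The step has a barrier of 16.4 kcal/mol and a reaction energy of -36.6 kcal/mol. The saddle point has C1-C2 at 2.19 Å (bond order 0.30) and O5-C7 at 2.43 Å (bond order 0.19). 25%: so far, on the mean, the two forming bonds have come at the saddle point; over 1,461 steps of the class, computed alike, the median is 26%, and the middle eight tenths run from 21% to 31%: this step lies inside that span. Up to a reaction energy of -34.6 kcal/mol, their median, these steps make up the more downhill half, with saddle points at a median of 24%; the other half at 29%: in this class the bonds have come less far at the saddle points of the more downhill steps; this step is of the more downhill half. Three classes computed alike, in the order of their median reaction energies, each with that median and with the median of how far the bonds have come at its saddle points: this step's class, 1,461 steps: -34.6 kcal/mol, 26%; a [2+2] cycloaddition of a ketene with a carbonyl compound to a beta-lactone, 342 steps: -30.7 kcal/mol, 34%; an azide-tetrazole ring closure, 382 steps: +0.9 kcal/mol, 36%. On a next step of this step's class allow for 5 points to either side of the class's median: eight of ten or more of its steps lie within that; less far the more downhill that next step is. For steps of this kind the more reliable ωB97M-V/def2-TZVP puts the reaction energy about 10 kcal/mol lower than B3LYP-D3(BJ)/def2-SVP does, which would make it about -47 kcal/mol for this step. At ωB97M-V/def2-TZVP the median reaction energy for this step's class would be about -45 kcal/mol in place of -34.6 kcal/mol. At ωB97M-V/def2-TZVP the median reaction energy for the azide-tetrazole ring closure would be about -5 kcal/mol in place of +0.9 kcal/mol, so over half of the steps counted for it are downhill, not uphill.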